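`CC(=O)c1ccc(/[N:4]=[CH:5]/[C:7](C(F)(F)F)=[N+:8]=[N-:1])cc1`

A: In the drawing, N4 carries the para-acetylphenyl group, C5 carries a single hydrogen, and C7 carries the trifluoromethyl group next to the diazo nitrogens N8 and N1. The full step is `CC(=O)c1ccc(/[N:4]=[CH:5]/[C:7](C(F)(F)F)=[N+:8]=[N-:1])cc1>>CC(=O)c1ccc(-[n:4]2[cH:5][c:7](C(F)(F)F)[n:8][n:1]2)cc1`.

B: What kind of step is that?

A: The step drawn here, read from left to right, is a ring closure of an alpha-diazoimine to a 1,2,3-triazole.

B: Which bond has to be made?

A: N4-N1 forms. The triazole on the right is a five-membered ring.

B: What would one expect from the structures alone?

A: The forecaster reasoned that the conjugated chain from N4 to N1 would close in a single pericyclic event. It mistakenly held that the trifluoromethyl group should make N1 a poorer partner, though that group makes N1 more electrophilic, and it added that the acetylphenyl group should weaken N4 as a donor. On that reasoning, both effects would raise the barrier. The forecaster argued that forming the triazole would hold the barrier down.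

B: And the forming bond?

A: The forecaster assumed that ring closures of this kind are reached while the terminal atoms are still well separated. It inferred the distance at the saddle point from the length of the single bond in the product.

B: So what does the saddle point look like?

A: The calculation locates it with a single imaginary frequency of 150i cm-1. The atoms N4 and N1 stand at an N4-N1 distance of 2.33 Å at the transition state. The forecast of 2.05 Å for N4-N1 proved 0.28 Å too short. The finished ring has an N4-N1 distance of 1.36 Å at the product end of the path.

B: How far has the bonding come at that point?

A: Bond orders are Wiberg bond orders in the IAO basis and charges are IAO charges, at B3LYP-D3(BJ)/def2-SVP. N4-N1 has made 19% of its change in bond order at the transition state. The computed structure has an N4-N1 bond order of 0.28. Along the chain it carries an N4-C5 bond order of 1.68, a C5-C7 bond order of 1.19 and an N8-N1 bond order of 2.28.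

B: Where does that put it on the path?

A: The transition state is early, and along the path the bonds change in one stage.

B: How high is the climb?

A: The level is ωB97M-V/def2-TZVP//B3LYP-D3(BJ)/def2-SVP in the gas phase, the energies are given in electronic energy and a barrier is counted from the minimum at the reactant end of the path, unless something else is named. The calculation gives a barrier of 8.5 kcal/mol in electronic energy above the minimum at the reactant end of the path at ωB97M-V/def2-TZVP//B3LYP-D3(BJ)/def2-SVP in the gas phase. The blind forecast of 16.0 kcal/mol for the barrier in electronic energy above the minimum at the reactant end of the path at ωB97M-V/def2-TZVP//B3LYP-D3(BJ)/def2-SVP in the gas phase proved 7.5 kcal/mol too high.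

B: And where does the step end?

A: The triazole lies at a reaction energy that comes to -23.6 kcal/mol in electronic energy between the minima at the two ends of the path at ωB97M-V/def2-TZVP//B3LYP-D3(BJ)/def2-SVP in the gas phase.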